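The diene `C/[CH:4]=[CH:6]/[CH:9]=[CH:1]/CO` carries a methyl group on C4 and a hydroxymethyl group on C1, and the alkene `C/[CH:5]=[CH:3]/[N+](=O)[O-]` carries a methyl group on C5 and a nitro group on C3. In every path the reacting atoms form a ring of six atoms at the transition state. C6-C9 rises to a double bond, and C4-C6 drops to a single bond, as do C9-C1 and C5-C3. The fork lies in which ends meet. Paths 1 and 2 form C4-C5 and C1-C3, and paths 3 and 4 form C4-C3 and C1-C5. Within each pair the two paths go by different names: path 1 and path 3 are endo, path 2 and path 4 are exo. In the order of the paths, the products are `C[C@@H]1[C@@H]([N+](=O)[O-])[C@@H](CO)C=C[C@H]1C`, `C[C@@H]1[C@@H]([N+](=O)[O-])[C@H](CO)C=C[C@@H]1C`, `C[C@H]1[C@H]([N+](=O)[O-])[C@H](C)C=C[C@@H]1CO` and `C[C@@H]1[C@@H]([N+](=O)[O-])[C@H](C)C=C[C@@H]1CO`.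

The forecaster reasoned that the nitro group would make C5 the more electrophilic carbon of the alkene. It judged that C4 would be the better donor end of the diene, with the hydroxymethyl group on C1 mildly withdrawing, but that ranking is probably mistaken, since a methyl group on C4 tends to make the far end, C1, the better donor. From its own ranking, the forecaster expected that the matched pairing would join C4 to C5 and C1 to C3. The hydroxyl proton should reach a nitro oxygen on paths 1 and 2 and give a stabilizing contact. The forecaster expected that paths 3 and 4 would lie above paths 1 and 2. The forecaster reasoned that endo would lie below exo in each pair, and that this split would be smaller than the one between the two pairings.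

Energies are given in electronic energy at ωB97M-V/def2-TZVP//B3LYP-D3(BJ)/def2-SVP in the gas phase, unless something else is named, and a barrier is counted from the separated molecules. On the four barriers: the blind forecast that the barriers would rise in the order path 1, path 2, path 3 and path 4 holds as far as the calculation tells them apart: in rising order of the barrier in electronic energy above the separated molecules at ωB97M-V/def2-TZVP//B3LYP-D3(BJ)/def2-SVP in the gas phase: path 1, 13.4 kcal/mol; path 4, 14.9 kcal/mol, and path 2, 15.3 kcal/mol, and path 3, 15.9 kcal/mol, about the same. Path 1 is favoured over path 4, of the paths computed: the barrier in electronic energy above the separated molecules at ωB97M-V/def2-TZVP//B3LYP-D3(BJ)/def2-SVP in the gas phase of path 1 lies 1.5 kcal/mol below that of path 4. The series spans a range of 2.5 kcal/mol between the lowest and the highest value of the barrier in electronic energy above the separated molecules at ωB97M-V/def2-TZVP//B3LYP-D3(BJ)/def2-SVP in the gas phase in the series.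

Each saddle point can now be read from its forming bonds. Charges are IAO charges and bond orders are Wiberg bond orders in the IAO basis, at B3LYP-D3(BJ)/def2-SVP. The transition state is early in all four paths. The two forming bonds have made 36% of their change in bond order on average at the transition state of path 1, with a synchronicity of 0.76 at the transition state of path 1. Within that pair of bonds, at the transition state of path 1, C1-C3 is less advanced than C4-C5. Path 2 makes the same two bonds: the two forming bonds have made 35% of their change in bond order on average at the transition state of path 2, with a synchronicity of 0.74 at the transition state of path 2. C4-C5 is further along than C1-C3 at the transition state of path 2. Path 3 makes the other pair: the two forming bonds have made 35% of their change in bond order on average at the transition state of path 3, with a synchronicity of 0.76 at the transition state of path 3. C1-C5 is further along than C4-C3 at the transition state of path 3. Path 4 makes that pair too: the two forming bonds have made 37% of their change in bond order on average at the transition state of path 4, with a synchronicity of 0.75 at the transition state of path 4. For its two forming bonds, at the transition state of path 4, C1-C5 is further along than C4-C3.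

What charge do the reacting carbons carry? At the diene end bearing the methyl group, in rising order of the charge on C4 at the transition state: path 1, -0.10 e, and path 2, -0.10 e, about the same; path 3, -0.07 e, and path 4, -0.07 e, about the same. At the end bearing the hydroxymethyl group, in rising order of the charge on C1 at the transition state: path 3, -0.14 e, and path 4, -0.12 e, about the same; path 1, -0.09 e, and path 2, -0.09 e, about the same. The alkene carbons carry -0.10 e on C5 at the transition state of path 1 and -0.12 e on C3. On path 2 they carry -0.08 e on C5 at the transition state of path 2 and -0.14 e on C3. On path 3 they carry -0.12 e on C3 at the transition state of path 3 and -0.10 e on C5. On path 4 they carry -0.13 e on C3 at the transition state of path 4 and -0.09 e on C5.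

The products come into view next, and the calculation has a reaction energy on path 1 of -46.4 kcal/mol in electronic energy between the separate, relaxed molecules of the two sides at ωB97M-V/def2-TZVP//B3LYP-D3(BJ)/def2-SVP in the gas phase. Beside it stands a reaction energy on path 2 of -47.0 kcal/mol in electronic energy between the separate, relaxed molecules of the two sides at ωB97M-V/def2-TZVP//B3LYP-D3(BJ)/def2-SVP in the gas phase. Alongside comes a reaction energy on path 3 of -46.3 kcal/mol in electronic energy between the separate, relaxed molecules of the two sides at ωB97M-V/def2-TZVP//B3LYP-D3(BJ)/def2-SVP in the gas phase. The fourth product brings a reaction energy on path 4 of -48.0 kcal/mol in electronic energy between the separate, relaxed molecules of the two sides at ωB97M-V/def2-TZVP//B3LYP-D3(BJ)/def2-SVP in the gas phase.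

One further set of barriers remains, beginning with a 4.4 kcal/mol barrier in electronic energy above the separated molecules at B3LYP-D3(BJ)/def2-SVP in the gas phase on path 1. Next comes a 6.9 kcal/mol barrier in electronic energy above the separated molecules at B3LYP-D3(BJ)/def2-SVP in the gas phase on path 2. Then comes a 6.9 kcal/mol barrier in electronic energy above the separated molecules at B3LYP-D3(BJ)/def2-SVP in the gas phase on path 4. The set is complete with an 8.3 kcal/mol barrier in electronic energy above the separated molecules at B3LYP-D3(BJ)/def2-SVP in the gas phase on path 3. At this level, the guess that endo would lie below exo does not hold for these last two paths.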